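`[H]/N=C1/CCC[CH2:1][O:4]1`

Which bonds have to be made and broken when this ring molecule gives off a hydrogen molecule?

Let us take it from the drawing: the bonds to look at are C1-H1a, C1-H1b, H1a-H1b and C1-O4, in this reaction: `[H]/N=C1/CCC[CH2:1][O:4]1>>[H][H].[H]/N=C1/CCC[C-:1]=[O+:4]1`. Sorted by what happens to the bonds, this step stands with steps that start from one molecule, from two public data sets, recomputed at one level, in which likewise a hydrogen-hydrogen bond forms, two carbon-hydrogen bonds break and a carbon-oxygen single bond becomes a double bond. In the steps of one class the same bonds change and the same ones share an atom; the members have at most 8 non-hydrogen atoms.

The reactant is one neutral molecule with a ring of six atoms, five carbons and the oxygen O4. O4 links C1 to the ring carbon that carries an imine group outside the ring, a double bond to a nitrogen bearing one hydrogen. C1 is a methylene carbon: besides O4, it is bonded to the next ring methylene and to its two hydrogens, H1a and H1b. Both hydrogens that leave therefore sit on one and the same carbon. C1-H1a breaks, C1-H1b breaks, and H1a-H1b forms, which gives the hydrogen molecule. At the saddle point, C1, H1a and H1b form a three-membered ring, and O4 lies outside it. C1-O4 rises to a double bond. In the ring product, C1 bears no hydrogen and a formal negative charge, and O4 bears a formal positive charge.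

In this class one molecule passes through the saddle point; its barriers here are measured from the minimum at the reactant end of the path, at B3LYP-D3(BJ)/def2-SVP, gas phase, on that level's own geometries and harmonic frequencies. Vibrations keep half a quantum each even at absolute zero: the zero-point energy; its change on the way to the saddle point goes into the barrier. This step's barrier goes from 91.6 kcal/mol in electronic energy to 84.5 kcal/mol with zero-point energy: by -7.1 kcal/mol. -6.6 kcal/mol is the median correction over 64 of the class's steps, and -7.0 kcal/mol to -6.3 kcal/mol holds four in five of them; the step told here lies under that range. Taking 6.6 kcal/mol off the electronic barrier of each of these steps gave the one with zero-point energy to within 0.4 kcal/mol in at least four cases in five: the margin to keep. For this step the median correction gives 85.0 kcal/mol, the computed barrier 84.5 kcal/mol: a gap of 0.5 kcal/mol, outside the margin.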